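The forecaster could see the two drawn structures, the bonds that change, and what was asked. It could see no energy, no length and no bond order from any calculation. The reactant is `[H]/N=[C:5](/O/[C:8](C)=[CH:1]\O)[CH:7]=O` and the product is `[H]/N=[C:5]1/O[C:8]1(C)[CH:1](O)[CH:7]=O`.

What must happen can be read off the drawings. In the reactant C5 carries the imine nitrogen, the formyl carbon C7 and an ether oxygen that leads on to C8. C8 bears a methyl group and is doubly bonded to C1, which bears a hydroxyl group. In the product C5, the oxygen and C8 make a ring of three atoms. The formyl group now stands on C1. So C5-C8 forms, C7-C1 forms, and C5-C7 breaks.

How did the forecaster get from there to a barrier? The forecaster reasoned that the conjugation of the reactant would have to be given up while a small ring with an exocyclic double bond is made. It reasoned that the hydroxyl and methyl groups would give only weak help. The forecaster concluded that the step should cost much energy and should have a high barrier.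

What look did it give the transition state? The forecaster argued that a step costing so much energy should have a late saddle point. It expected C5-C7 to be stretched a good way toward breaking. It expected C7-C1 to be slightly shorter than C5-C7.

Now the geometry. At the saddle point the reacting atoms C5, C7, C1 and C8 form a ring of four atoms. The departing formyl carbon is found with C5-C7 at 2.10 Å at the transition state, against C5-C7 at 1.52 Å at the reactant end of the path. On this breaking bond, the blind forecast of 2.15 Å for C5-C7 at the transition state came out 0.05 Å too long, which counts as a hit.

Where does the formyl carbon stand relative to its new partner? The optimised structure has C7-C1 at 1.75 Å, and the finished bond has C7-C1 at 1.53 Å at the product end of the path. The blind forecast of 2.05 Å for C7-C1 at the transition state came out 0.30 Å too long.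

The third bond closes the small ring, and the saddle point shows C5-C8 at 1.91 Å.

How far have the bonds come? A word on the measures: the charges are IAO charges and the bond orders are of Wiberg's kind, in the IAO basis, at B3LYP-D3(BJ)/def2-SVP. By these measures C5-C7 has made 60% of its change in bond order at the transition state, and C7-C1 has made 62% of its change in bond order. For the ring closure, C5-C8 has made 25% of its change in bond order. Over all of them, on average the three forming and breaking bonds stand at 49% of their change in bond order. As to the position of the saddle point, the blind forecast that the transition state would be late does not hold: the saddle point is central.

How high is the climb? The convention comes before the number: unless something else is named, an energy here is an electronic energy at ωB97M-V/def2-TZVP on geometries from B3LYP-D3(BJ)/def2-SVP in the gas phase, and a barrier is counted from the minimum at the reactant end of the path. The two ends of the path are separated by a 6.5 kcal/mol reaction energy in electronic energy between the minima at the two ends of the path at ωB97M-V/def2-TZVP//B3LYP-D3(BJ)/def2-SVP in the gas phase. Between them the calculation finds a 71.5 kcal/mol barrier in electronic energy above the minimum at the reactant end of the path at ωB97M-V/def2-TZVP//B3LYP-D3(BJ)/def2-SVP in the gas phase. Set against this value, the blind forecast of 48.0 kcal/mol for the barrier in electronic energy above the minimum at the reactant end of the path at ωB97M-V/def2-TZVP//B3LYP-D3(BJ)/def2-SVP in the gas phase came out 23.5 kcal/mol too low.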